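At the reactant end of the path two separate molecules lie side by side: carbon monoxide, `[C-:7]#[O+:4]`, and the formamide `C[NH:8][CH:9]=O`. In the amide, the nitrogen N8 carries a methyl group and a hydrogen and is bonded to the formyl carbon C9, which bears a hydrogen and a doubly bonded oxygen. In carbon monoxide, the carbon C7 is drawn with a formal negative charge and the oxygen O4 with a formal positive charge, joined by a triple bond. The product is `C[NH:8][C:7](=[O:4])[CH:9]=O`. A reading of the two sides gives the bookkeeping of the step. C7 ends up between N8 and C9, so the carbon monoxide carbon is inserted into the amide bond. C9-C7 forms, N8-C7 forms, and N8-C9 breaks. The methyl group, the hydrogen on N8 and the formyl oxygen keep their places. The three atoms C7, N8 and C9 make up a three-membered ring at the transition state, and O4 stays outside it, attached to C7 alone.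

The drawn structures leave several things open. How do the three changing bonds stand where the energy is close to its top? Where along the path does the transition state lie? Is there a minimum on the way, or a single saddle point? How high is the barrier?

Two conventions are needed for what comes next. Throughout, by bond order is meant the Wiberg bond order in the IAO basis, by charge the IAO charge. As for energies, barriers are counted from the complex of the two partners; unless something else is named they are given in electronic energy, in the gas phase, at B3LYP-D3(BJ)/def2-SVP.

The place to look on the ascent is the triangle of C7, N8 and C9, where two contacts to C7 and the old amide bond can be read side by side. In the calculation, 26% into the stretch of the path in which the bonds change, the electronic energy at B3LYP-D3(BJ)/def2-SVP in the gas phase stands at 55.1 kcal/mol above the complex of the two partners; C9-C7 is 1.72 Å long (bond order 0.57), N8-C7 is 1.94 Å long (0.39), N8-C9 is 1.55 Å long (0.79). The position of the saddle point is the next question, and the transition state lies at 33% of the stretch of the path in which the bonds change. By another yardstick, judged by how far the bond changes have come, the transition state is central. Which of the two new bonds to C7 has come further there? The computed bond orders show that at the transition state, N8-C7 is less advanced than C9-C7. The new carbon-carbon bond can also be set against the amide bond that is given up, and C9-C7 is further along than N8-C9 at the transition state. On the overall form of the path, the path runs in two stages through a single transition state, with no minimum between them.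

The height of the saddle point is the quantity that the ring of three atoms has been leading to. The optimised structures yield a barrier in electronic energy above the complex of the two partners at B3LYP-D3(BJ)/def2-SVP in the gas phase that comes to 59.3 kcal/mol. A single-point energy on the same geometries gives a barrier in electronic energy above the complex of the two partners at ωB97M-V/def2-TZVP//B3LYP-D3(BJ)/def2-SVP in the gas phase that comes to 65.0 kcal/mol.

What remains is the product end, where the thing to inspect is whether C7 is now held by both neighbours and how distant N8 and C9 are from each other. There, 100% into the stretch of the path in which the bonds change, the electronic energy at B3LYP-D3(BJ)/def2-SVP in the gas phase stands at 15.4 kcal/mol above the complex of the two partners; C9-C7 is 1.53 Å long (bond order 0.90), N8-C7 is 1.40 Å long (1.12), N8-C9 is 2.44 Å long (0.03).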